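`CC(C)CC1([S@H+:9][SiH2-:2])CC1>>CC(C)CC1([S:9][SiH3:2])CC1`

`CC(C)(C)C1([S@@H+:9][SiH2-:2])CC1>>CC(C)(C)C1([S:9][SiH3:2])CC1`

As drawn, from left to right, either reaction is a shift of a hydrogen from sulfur to silicon in the Lewis adduct of a silylene with a single thiol molecule, the second half of the insertion into the S-H bond, computed in the gas phase.

The single change between the two structures is the alkyl group on the cyclopropane ring: the isobutyl member carries an isobutyl group there, the tert-butyl member a tert-butyl group. In the isobutyl member a methylene carbon joins the group to the ring; in the tert-butyl member a quaternary carbon does. Each reactant has two substituents on one ring carbon, that alkyl group and a sulfur. This sulfur, S9, carries H9 and a formal positive charge. It is also bonded to the silicon Si2, which holds two other hydrogens and a formal negative charge. In both members the Si2-H9 bond forms and the S9-H9 bond breaks. The changed group stands on the ring carbon next to S9, and that carbon itself neither gains nor loses a bond. Each product is neutral, with no formal charges: S9 is bonded to the ring carbon and to Si2, which now holds three hydrogens, the former H9 among them.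

Every barrier below is an electronic energy in the gas phase; both levels use one set of geometries, optimised at B3LYP-D3(BJ)/def2-SVP; at 1.0 kcal/mol or less a gap counts as too close to call; a barrier means, for both members, the height above the reactant at its lowest located minimum.

At B3LYP-D3(BJ)/def2-SVP, the isobutyl member has a barrier of 15.3 kcal/mol and the tert-butyl member one of 17.5 kcal/mol; the gap is 2.2 kcal/mol, and the lower barrier is the isobutyl member's.

At B3LYP-D3(BJ)/def2-TZVP the barrier is 17.0 kcal/mol for the isobutyl member and 19.0 kcal/mol for the tert-butyl member, a gap of 2.0 kcal/mol with the isobutyl member as the lower.

The barriers move by +1.7 kcal/mol for the isobutyl member and by +1.5 kcal/mol for the tert-butyl member between B3LYP-D3(BJ)/def2-SVP and B3LYP-D3(BJ)/def2-TZVP; the gap, the tert-butyl member's barrier less the isobutyl member's, goes from +2.2 kcal/mol to +2.0 kcal/mol: a move of 0.2 kcal/mol.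

Over 123 counted pairs, made of 117 reactions of this class, the median size of a barrier's move is 1.3 kcal/mol, that of a gap's move 0.2 kcal/mol; 0.4 kcal/mol or less is the move of eight gaps in ten; the order that is called at B3LYP-D3(BJ)/def2-SVP, in 50 pairs, stands at B3LYP-D3(BJ)/def2-TZVP in 41, is turned round in none and is too close to call in 9; this pair is among those counted.

If a further pair of this class is in question, carry the gap over from B3LYP-D3(BJ)/def2-SVP to B3LYP-D3(BJ)/def2-TZVP unchanged and allow 0.4 kcal/mol, which covers eight cases of ten; a single barrier is another matter: its median move, 1.3 kcal/mol, is at least twice the gap's, 0.2 kcal/mol; how true either level is lies outside these numbers.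

This pair's own move of the gap, 0.2 kcal/mol, lies within the 0.4 kcal/mol that covers eight cases of ten; the order of the two holds, with the isobutyl member the lower at B3LYP-D3(BJ)/def2-SVP as at B3LYP-D3(BJ)/def2-TZVP.

How often such an estimate holds was counted on some computed cases of the class; for further cases it may hold less often.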